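How far does the barrier of a ring closure like this one move between the two kinds of calculation, and what do I allow for on the next one?

Begin with the groups drawn around the reacting atoms in the reaction: `c1coc([C:10](/[CH:6]=[CH:2]\[CH:7]=[CH2:9])=[C:4]=[O:8])n1>>c1coc([C:10]2=[CH:6][CH:2]=[CH:7][CH2:9][C:4]2=[O:8])n1`. On the left, C10 carries an oxazole ring, joined through the ring carbon that lies between its nitrogen and its oxygen. C10 is also double-bonded to C4, and C4 is double-bonded to O8 and bears no hydrogen: this is the ketene end of the molecule. As drawn, from left to right, this step is a six-electron ring closure of a dienylketene to a cyclohexa-2,4-dienone.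

From C10 a chain of four carbons runs on. C6 is single-bonded to C10 and double-bonded to C2, C2 is single-bonded to C7, and C7 is double-bonded to C9, a methylene end with two hydrogens. C6, C2 and C7 each bear one hydrogen. The double bond between C6 and C2 is drawn cis, with C10 and C7 on the same side of it.

Now the bonds. C4-C9 forms, joining the ketene carbon to the methylene end of the chain. C10-C6 rises to a double bond, and C2-C7 rises to a double bond. C4-C10 drops to a single bond, C6-C2 drops to a single bond, and C7-C9 drops to a single bond. C4-O8 is drawn as a double bond on both sides. Each hydrogen stays on its carbon, and the bonds of the oxazole ring are drawn the same on both sides.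

What is new in the product, `[O:8]=[C:4]1[CH2:9][CH:7]=[CH:2][CH:6]=[C:10]1c1ncco1`, is a six-membered carbon ring. In it C4 bears O8 as a ring ketone, C9 is a ring methylene, and C10 holds the oxazole ring right beside C4.

The geometries come from B3LYP-D3(BJ)/def2-SVP; the barriers, electronic energies in the gas phase, count from the reactant at its lowest located minimum. The barrier of this step: 9.0 kcal/mol at B3LYP-D3(BJ)/def2-SVP; 10.1 kcal/mol at B3LYP-D3(BJ)/def2-TZVP; the move, +1.1 kcal/mol. That move has a median of +1.3 kcal/mol in its class (63 steps computed alike) and runs from +0.9 kcal/mol to +1.7 kcal/mol in eight of ten: this step lies inside that span. Add the class's median to a barrier at B3LYP-D3(BJ)/def2-SVP: in eight of ten or more of these steps the sum lay within 0.4 kcal/mol of the barrier at B3LYP-D3(BJ)/def2-TZVP; on a next step of the class allow for as much. For this step the sum is 10.3 kcal/mol and the barrier at B3LYP-D3(BJ)/def2-TZVP 10.1 kcal/mol: 0.2 kcal/mol apart, within the allowance.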